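`c1ccc([C@H:2]2[CH:8]=[CH:1][CH2:5][N:4]=[N:9]2)nc1>>c1ccc(/[CH:2]=[CH:8]/[CH:1]=[CH2:5])nc1.[N:9]#[N:4]`

`c1cc([C@H:2]2[CH:8]=[CH:1][CH2:5][N:4]=[N:9]2)co1>>c1cc(/[CH:2]=[CH:8]/[CH:1]=[CH2:5])co1.[N:9]#[N:4]`

As drawn, from left to right, either reaction is a retro-Diels-Alder loss of dinitrogen from a 3,6-dihydropyridazine to a diene.

Same in both the 2-pyridyl member and the 3-furyl member: the reactant is a six-membered ring of four carbons and two nitrogens, with two ring double bonds, one carbon-carbon and one nitrogen-nitrogen. Walking round the labels: C2 is bonded to C8 and N9, C8 is double-bonded to C1, C1 is bonded to C5, C5 is bonded to N4, and N4 is double-bonded to N9. C5 is a methylene carbon; C2 holds one hydrogen and the group. Two bonds break, and none forms between atoms that start apart: C2-N9 breaks and C5-N4 breaks. In the same step C2-C8 rises to a double bond, C1-C5 rises to a double bond, N4-N9 rises to a triple bond, and C8-C1 drops to a single bond.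

The one change is the group on C2, which sits directly on an atom that loses a bond. In the 2-pyridyl member it is a pyridine ring, joined through the carbon next to its ring nitrogen. In the 3-furyl member it is a furan ring, joined through a carbon one atom away from its ring oxygen. Each member gives dinitrogen, from N4 and N9, and a diene running from C2 to C5, with the group still on C2 and C5 as the methylene end.

Gaps of 1.0 kcal/mol or less are left uncalled; both levels use one set of geometries, optimised at B3LYP-D3(BJ)/def2-SVP; every barrier below is an electronic energy in the gas phase; both members' barriers are counted from the reactant at its lowest located minimum.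

At B3LYP-D3(BJ)/def2-SVP the barrier is 6.4 kcal/mol for the 2-pyridyl member and 5.8 kcal/mol for the 3-furyl member; with 0.6 kcal/mol between the two, the barriers are too close to call.

The 2-pyridyl member comes to a barrier of 10.5 kcal/mol at ωB97M-V/def2-TZVP, the 3-furyl member to one of 9.3 kcal/mol; the gap is 1.2 kcal/mol, and the lower barrier is the 3-furyl member's.

The barriers move by +4.1 kcal/mol for the 2-pyridyl member and by +3.5 kcal/mol for the 3-furyl member between B3LYP-D3(BJ)/def2-SVP and ωB97M-V/def2-TZVP; the gap between the two, counted as the 3-furyl member's barrier less the 2-pyridyl member's, changes from -0.6 kcal/mol to -1.2 kcal/mol, by 0.6 kcal/mol.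

Over 315 counted pairs, made of 253 reactions of this class, by size, the median move is 3.4 kcal/mol for a barrier and 0.4 kcal/mol for a gap, and eight gaps of ten move by 0.8 kcal/mol or less; where the gap is called at B3LYP-D3(BJ)/def2-SVP, in 144 pairs, the order holds at ωB97M-V/def2-TZVP in 120, turns in none and is too close to call in 24; this pair is among those counted.

For a further pair of this class, the gap at B3LYP-D3(BJ)/def2-SVP carries over to ωB97M-V/def2-TZVP as it is, within 0.8 kcal/mol in eight cases of ten; the barriers themselves move at least twice as far: 3.4 kcal/mol in the median against 0.4 kcal/mol; none of these numbers says how accurate either level is.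

This pair's gap moves by 0.6 kcal/mol, within the allowance of 0.8 kcal/mol; too close to call at B3LYP-D3(BJ)/def2-SVP, the pair's order is called at ωB97M-V/def2-TZVP: the 3-furyl member has the lower barrier.

How often such an estimate holds was counted on some computed cases of the class; for further cases it may hold less often.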